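Which bonds change in the step drawn here, between which named atoms, and what is its barrier? In `C[C@H](OC(F)(F)F)[CH:3]=[O+:5][BH3-:4]>>C[C@H](OC(F)(F)F)[CH2:3][O:5][BH2:4]`, C3 carries one hydrogen, a double bond to O5 and a neighbouring stereocentre; that neighbour bears a methyl group, a hydrogen and a trifluoromethoxy group, whose oxygen stands two bonds from C3, and B4, on O5, carries three hydrogens, H4 among them. The step drawn here, read from left to right, is a hydride shift from boron to carbon in the Lewis adduct of a borane and a carbonyl compound. The reactant `[BH3-:4][O+:5]=[CH:3][C@H](C)OC(F)(F)F` has a formal positive charge on O5 and a formal negative charge on B4. H4 passes from B4 to C3: the B4-H4 bond breaks and the H4-C3 bond forms. The C3-O5 bond drops to a single bond. C3 has three neighbours in the reactant and four in the product, and B4 has four neighbours in the reactant and three in the product. The product `[BH2:4][O:5][CH2:3][C@H](C)OC(F)(F)F` is an open chain with no formal charge on O5 or B4; C3 bears two hydrogens, B4 bears two hydrogens, and O5 links C3 to B4. A barrier is counted from the reactant at its lowest located minimum; every barrier here is an electronic energy at B3LYP-D3(BJ)/def2-SVP; no structure was relaxed in a solvent model: each such model acts on the gas-phase geometries as they are. This step's barrier is 17.9 kcal/mol in a conductor-like polarizable continuum model of acetonitrile and 18.4 kcal/mol in the SMD (solvation model based on density) continuum model of acetonitrile: a change of +0.5 kcal/mol. With 257 steps of this class counted, a median shift of +0.6 kcal/mol is found, and a span of +0.3 kcal/mol to +0.8 kcal/mol for eight of ten; this step, itself counted, lies within that span. If a further step of this class is in question, the class's rule gives that step's barrier in the SMD model of acetonitrile as the one in the conductor-like model of acetonitrile plus 0.6 kcal/mol, the margin being 0.3 kcal/mol, the farthest that the span runs from its median; that margin is on the change of model alone. Taking this step as the case, 17.9 kcal/mol plus 0.6 kcal/mol is 18.5 kcal/mol; computed in the SMD model of acetonitrile, the barrier is 18.4 kcal/mol; the two lie 0.1 kcal/mol apart, inside the margin; had nothing been added, 0.5 kcal/mol would lie between the two.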